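What barrier does the step `c1cccc(-c2nnc(o2)C[N:5]2Cc3c(C2)cccc3)c1.[CH3:7][Br:3]>>[N+:5]1(Cc2c(C1)cccc2)(Cc1oc(nn1)-c1ccccc1)[CH3:7].[Br-:3]` have, and how long are N5-C7 and C7-Br3 at its transition state?

The forecaster saw the structures and the bonds that change. It saw no number of the calculation. As drawn, the step is a substitution of halide by a tertiary amine. In the drawing the nitrogen N5 sits in a five-membered ring fused to a benzene ring, and its third carbon neighbour is a methylene group on the oxadiazole ring, which also carries a phenyl group. C7 is the carbon of the bromomethane, bonded to Br3. N5-C7 forms and C7-Br3 breaks.

The forecaster reasoned that the methyl carbon and the good leaving group should keep the barrier down. It thought that the five-membered ring would leave the lone pair on N5 exposed. The forecaster expected the oxadiazole ring on the methylene arm to withdraw charge from N5 and raise the barrier somewhat. It argued that two neutral partners giving a separated charge pair should push the barrier up. It thought that the dipole of the heteroaromatic ring could help to carry the growing charge. It expected C7-Br3 to be stretched well beyond its normal length, since the bromide would have to take on negative charge. It expected N5-C7 to remain clearly longer than the final bond.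

OrbMol v2 (a neural network potential) supplied coordinates and energies. The scale is gas-phase free energy (low modes after Grimme, 298 K, 1 atm), from the two partners' complex, unless noted. This step has a barrier of 31.1 kcal/mol. The blind guess of 20.0 kcal/mol for the barrier proved 11.1 kcal/mol too low. The barrier rests on one starting conformer.

Next come the two bonds. Wiberg bond orders and charges come from GFN2-xTB. For the nitrogen side, the calculation yields N5-C7 of length 1.50 Å at the path's end. The saddle point shows N5-C7 of length 1.91 Å at the saddle. The guess of 2.07 Å for N5-C7 ended up 0.16 Å too long. The same structure carries an N5-C7 bond order of 0.41. Toward the bromine, the computed geometry has C7-Br3 measuring 1.94 Å at the start of the path. The saddle point has a C7-Br3 bond order of 0.54 in the transition structure, beside C7-Br3 of length 2.49 Å in the transition state. The forecast of 2.50 Å for C7-Br3 turned out 0.01 Å too long. The potential was fitted to ωB97M-V with def2-TZVPD.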